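Question: how high is the barrier of the step below, and which number does that word mean?

In `C[C:5]([O:6][C@@H:3](c1cccc([N+](=O)[O-])c1)[CH:8]=[CH2:4])=[NH:2]>>C[C:5](=[O:6])[NH:2][CH2:4]/[CH:8]=[CH:3]\c1cccc([N+](=O)[O-])c1`, C3 carries the nitrophenyl ring and O6 and stands next to the alkene carbon C8, whose partner C4 is a methylene end. C5 carries a methyl group, O6 and the imine nitrogen N2. The N2-C4 bond forms and the O6-C3 bond breaks. C3-C8 rises to a double bond and C8-C4 drops to a single bond, while C5-O6 rises to a double bond and N2-C5 drops to a single bond. At the transition state the reacting atoms form a ring of six atoms, in a chair shape.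

The step drawn here, read from left to right, is a [3,3]-sigmatropic rearrangement of an allylic imidate to an amide (the Overman type).

The forecaster reasoned that the change from imidate to amide would supply the driving force. It expected the nitrogen lone pair to gain conjugation with the carbonyl. It also expected the new alkene to gain conjugation with the nitroaryl ring. Part of that gain should be given back, with the aryl group on the same side as the methylene. The forecaster judged the step clearly downhill. The forecaster thought that the plain methyl group on C5 would offer no activation. It expected the chair leading to this product to cost a little, and it expected no real lowering from the nitroaryl ring.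

Unless the sentence names something else, read every energy as electronic energy at ωB97M-V/def2-TZVP on geometries from B3LYP-D3(BJ)/def2-SVP in the gas phase and every barrier as measured from the reactant at its lowest located minimum.

The calculation finds a barrier that comes to 42.3 kcal/mol above the reactant at its lowest located minimum, in electronic energy at ωB97M-V/def2-TZVP//B3LYP-D3(BJ)/def2-SVP in the gas phase. Concerning that height, the blind forecast of 29.0 kcal/mol for the barrier in electronic energy above the reactant at its lowest located minimum at ωB97M-V/def2-TZVP//B3LYP-D3(BJ)/def2-SVP in the gas phase proved 13.3 kcal/mol too low.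

Zero-point energy is the vibrational energy that a molecule keeps even in its lowest vibrational state. With that term included, the saddle point stands at a barrier that comes to 41.2 kcal/mol above the reactant at its lowest located minimum, in electronic energy with zero-point energy at ωB97M-V/def2-TZVP//B3LYP-D3(BJ)/def2-SVP in the gas phase. Enthalpy comes next, with a barrier that comes to 40.8 kcal/mol above the reactant at its lowest located minimum, in enthalpy at ωB97M-V/def2-TZVP//B3LYP-D3(BJ)/def2-SVP in the gas phase. Free energy brings a barrier that comes to 42.0 kcal/mol above the reactant at its lowest located minimum, in free energy (harmonic, 1 atm) at ωB97M-V/def2-TZVP//B3LYP-D3(BJ)/def2-SVP in the gas phase. The treatment of the low modes gives a barrier that comes to 41.8 kcal/mol above the reactant at its lowest located minimum, in free energy (low modes after Grimme, 1 atm) at ωB97M-V/def2-TZVP//B3LYP-D3(BJ)/def2-SVP in the gas phase. The other standard state gives a barrier that comes to 42.0 kcal/mol above the reactant at its lowest located minimum, in free energy (harmonic, 1 M) at ωB97M-V/def2-TZVP//B3LYP-D3(BJ)/def2-SVP in the gas phase and a barrier that comes to 41.8 kcal/mol above the reactant at its lowest located minimum, in free energy (low modes after Grimme, 1 M) at ωB97M-V/def2-TZVP//B3LYP-D3(BJ)/def2-SVP in the gas phase.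

Turning to the level of theory, keeping the structures of the saddle point and of the minima on both sides as B3LYP-D3(BJ)/def2-SVP gave them, the barrier in electronic energy above the reactant at its lowest located minimum in the gas phase is 36.3 kcal/mol at B3LYP-D3(BJ)/def2-SVP, 34.6 kcal/mol at B3LYP-D3(BJ)/6-31G(d), 39.9 kcal/mol at PBE0-D3(BJ)/def2-SVP, 38.7 kcal/mol at PBE0-D3(BJ)/def2-TZVP and 42.3 kcal/mol at ωB97M-V/def2-TZVP. Set beside the geometry's own level, from B3LYP-D3(BJ)/def2-SVP to B3LYP-D3(BJ)/6-31G(d)//B3LYP-D3(BJ)/def2-SVP the barrier, counted from the reactant at its lowest located minimum, falls by 1.7 kcal/mol; both barriers are in electronic energy in the gas phase. In a second comparison, from B3LYP-D3(BJ)/def2-SVP to PBE0-D3(BJ)/def2-SVP//B3LYP-D3(BJ)/def2-SVP the barrier, counted from the reactant at its lowest located minimum, rises by 3.6 kcal/mol; both barriers are in electronic energy in the gas phase. Finally, from B3LYP-D3(BJ)/def2-SVP to PBE0-D3(BJ)/def2-TZVP//B3LYP-D3(BJ)/def2-SVP the barrier, counted from the reactant at its lowest located minimum, rises by 2.4 kcal/mol; both barriers are in electronic energy in the gas phase.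

The path ends with a reaction energy of -29.4 kcal/mol between the minima at the two ends of the path, in electronic energy at ωB97M-V/def2-TZVP//B3LYP-D3(BJ)/def2-SVP in the gas phase. The geometry's own level gives a reaction energy of -33.7 kcal/mol between the minima at the two ends of the path, in electronic energy at B3LYP-D3(BJ)/def2-SVP in the gas phase. The step has a reaction energy of -15.8 kcal/mol between the reactant and the product, each at its lowest located minimum, in electronic energy at ωB97M-V/def2-TZVP//B3LYP-D3(BJ)/def2-SVP in the gas phase. The blind forecast of -20.0 kcal/mol for the reaction energy in electronic energy between the reactant and the product, each at its lowest located minimum at ωB97M-V/def2-TZVP//B3LYP-D3(BJ)/def2-SVP in the gas phase proved 4.2 kcal/mol too low.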